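`[cH:1]1[cH:11][n:6][n:7][cH:9][n:5]1.CC(=O)[C:2](C)=[CH2:8]>>CC(=O)[C@:2]1(C)[C@@H:9]2[N:7]=[N:6][C@@H:11]([CH:1]=[N:5]2)[CH2:8]1`

`[cH:1]1[cH:11][n:6][n:7][cH:9][n:5]1.CN(C)C(=O)[C:2](C)=[CH2:8]>>CN(C)C(=O)[C@@:2]1(C)[C@H:9]2[N:7]=[N:6][C@H:11]([CH:1]=[N:5]2)[CH2:8]1`

One class holds both reactions shown: taken from left to right as drawn, either one is a Diels-Alder reaction of an azine with an alkene or allene.

The left-hand sides of the acetyl member and the dimethylcarbamoyl member hold the same six-membered ring of three carbon and three nitrogen atoms, C1, C11, C9, N5, N6 and N7, beside an alkene whose carbon C8 is a methylene end and whose carbon C2 carries a methyl group. Each right-hand side is a single molecule, a bicycle with C9 and C11 as bridgeheads, linked by three two-atom bridges: N7 and N6, N5 and C1, C2 and C8. In both members, C11-C8 and C9-C2 are new bonds, and C8-C2 drops to a single bond. In the ring, C11-N6, N7-C9, C1-C11 and C9-N5 each drop to a single bond. N6-N7 rises to a double bond, and C1-N5 rises to a double bond. The one changed group is the acyl substituent: the acetyl group in the acetyl member, the dimethylcarbamoyl group in the dimethylcarbamoyl member. On both sides it sits directly on C2, an atom whose bonds change: on the alkene carbon at the left, on the ring carbon bonded to C9 and C8 at the right.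

Neither the level nor the medium changes: each number is a reaction energy at B3LYP-D3(BJ)/def2-SVP in the gas phase; structures are not part of the comparison: reactants and products are those of B3LYP-D3(BJ)/def2-SVP, and so are the harmonic frequencies; reaction energies are ranked with their signs, the more negative being the lower, and not ranked at 1.0 kcal/mol or less apart; either member's reaction energy is a difference between the separate, relaxed molecules of the two sides: right-hand side less left-hand side; in the zero-point-corrected energy each molecule's electronic energy is raised by the zero-point energy of its harmonic vibrations. In electronic energy the reaction energy of the acetyl member is -12.2 kcal/mol and that of the dimethylcarbamoyl member -10.3 kcal/mol, so that the acetyl member lies 1.9 kcal/mol lower. For the reaction energy in the zero-point-corrected energy the calculation returns -8.2 kcal/mol for the acetyl member and -6.2 kcal/mol for the dimethylcarbamoyl member, so that the acetyl member lies 2.0 kcal/mol lower. The difference, the dimethylcarbamoyl member's reaction energy less the acetyl member's, is what a formal exchange would cost or give: the dimethylcarbamoyl member's reaction forwards together with the acetyl member's backwards. Between electronic energy and the zero-point-corrected energy the shifts in reaction energy are +4.0 kcal/mol for the acetyl member, +4.1 kcal/mol for the dimethylcarbamoyl member; the difference between the two changes by 0.1 kcal/mol, from +1.9 kcal/mol to +2.0 kcal/mol. In this class, where 319 pairs of 277 reactions are counted, by size, reaction energies shift by 4.3 kcal/mol in the median and differences change by 0.3 kcal/mol; eight in ten differences change by no more than 0.6 kcal/mol; a lower member is named in electronic energy in 233 pairs; in the zero-point-corrected energy that member stays lower in 214, gives way in none, and the call is too close in 19; the pairs counted for the class include this pair. For a pair of the class that was not counted, no correction is applied: the difference in electronic energy is taken over in the zero-point-corrected energy, and eight times out of ten that misses by 0.6 kcal/mol or less; in 214 of the 233 ranked pairs the lower member stays the same; a difference changes by 0.3 kcal/mol in the median, a reaction energy on its own shifts by 4.3 kcal/mol: at least twice as much; the counts compare one setting with the other and give no verdict on the harmonic treatment. For this pair the rule is off by 0.1 kcal/mol, a miss within the 0.6 kcal/mol that covers eight pairs in ten; the acetyl member stays the lower member, in electronic energy and in the zero-point-corrected energy.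

How often such an estimate holds was counted on some computed cases of the class; for further cases it may hold less often.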